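Which groups sit on or next to the reacting atoms? The step as drawn is `c1ccc([C:8]([CH:6]=[C:2]=[O:3])=[O:4])cc1.CS[C:9]#[CH:5]>>CS[c:9]1[o:4][c:8](-c2ccccc2)[cH:6][c:2](=[O:3])[cH:5]1`.

The step drawn here, read from left to right, is a [4+2] cycloaddition of an alpha-oxoketene with an alkyne to a 4H-pyran-4-one.

What does each molecule bring? The alpha-oxoketene `[O:3]=[C:2]=[CH:6][C:8](=[O:4])c1ccccc1` has its ketene carbon at C2, double-bonded to O3 and to C6, and C6 carries one hydrogen. C6 is joined by a single bond to C8, a carbonyl carbon whose oxygen is O4 and whose remaining substituent is a phenyl group. The alkyne `[CH:5]#[C:9]SC` has the triple bond C9-C5. A methylthio group sits on C9, attached through sulfur, and a single hydrogen sits on C5, the terminal carbon.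

What stands on the other side? The product `CSc1cc(=O)cc(-c2ccccc2)o1` is one molecule, built on a six-membered ring with one oxygen among its members.

Which bonds are new? Two bonds form. O4-C9 joins the carbonyl oxygen of the alpha-oxoketene to the sulfur-bearing carbon of the alkyne. C2-C5 joins the ketene carbon to the terminal alkyne carbon. O4 now links C8 and C9, and C5 is now bound to C2.

Which bonds are gone? No two atoms bonded on the reactant side end up unbonded, and what is lost is bond multiplicity. O4-C8 drops to a single bond, and C6-C2 drops to a single bond. C8-C6 rises to a double bond. C9-C5, a triple bond in the alkyne, is a double bond in the ring.

Geometries, harmonic frequencies and energies are all computed at B3LYP-D3(BJ)/def2-SVP in the gas phase; the class is one in which two molecules become one; both reaction energies are differences between the separate, relaxed molecules of the two sides, product side less reactant side; 298.15 K, every species an ideal gas at 1 atm.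

The electronic reaction energy of this step, -63.2 kcal/mol, becomes -44.7 kcal/mol in free energy: the correction amounts to +18.5 kcal/mol.

The entropy term alone comes to +14.7 kcal/mol: the product is one molecule where two moved and turned freely, and that motion is now vibration; the rest of the correction, +3.8 kcal/mol, is zero-point energy and thermal enthalpy.

Over 22,021 computed steps of every class in which two molecules become one (up to 28 non-hydrogen atoms), the correction has a median of +18.1 kcal/mol, and four in five lie between +16.1 kcal/mol and +19.7 kcal/mol; a step of an unknown class can go by this: add 18.1 kcal/mol to its electronic reaction energy, give or take 2.0 kcal/mol. That count is mostly of cycloadditions, though, and a whole class of any kind can lie outside its margin, often at about 15 kcal/mol.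

Within the class, over 277 counted steps, the correction has its median at +18.8 kcal/mol; +17.5 kcal/mol to +20.1 kcal/mol holds four of five; this step lies inside that range.

For a further step of the class: add 18.8 kcal/mol to its electronic reaction energy to obtain the one in free energy; margin 1.3 kcal/mol, as far as that range reaches from the median; the margins told here describe the correction's spread, not the reaction energy's accuracy.

This step by the coarser rule: -45.1 kcal/mol, against -44.7 kcal/mol from the calculation, a gap of 0.4 kcal/mol, inside that rule's margin of 2.0 kcal/mol.

By the class's median, -63.2 kcal/mol plus 18.8 kcal/mol, the estimate for this step is -44.4 kcal/mol: a gap of 0.3 kcal/mol to the computed -44.7 kcal/mol, inside the class's margin of 1.3 kcal/mol; the nearer estimate is the class's. On the same geometries the more reliable ωB97M-V/def2-TZVP gives this step an electronic reaction energy of -56.2 kcal/mol.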